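Here, class, is the drawing that a forecaster saw, with no numbers at all: `CCOC(=O)[C:2]#[N+:7][S-:8].C[C:4](C)=[CH:3]OC(F)(F)F>>CCOC(=O)[C:2]1=[N:7][S:8][C@H:3](OC(F)(F)F)[C:4]1(C)C`. The forecaster reasoned that the ester group on C2 would pull electron density away from that carbon and make it the electrophilic end of the dipole.

The step drawn here, read from left to right, is a 1,3-dipolar cycloaddition of a nitrile sulfide to an alkene.

Partner A is `CCOC(=O)[C:2]#[N+:7][S-:8]`, which bears C2, N7 and S8, and partner B is `C[C:4](C)=[CH:3]OC(F)(F)F`, which bears C3 and C4.

Read the drawing with me. C2 is bonded to the ester group and, through a triple bond, to N7, and N7 carries S8. The formal charges are plus on N7 and minus on S8. C3 and C4 share the double bond; C3 carries the oxygen with the trifluoromethyl group, and C4 carries two methyl groups. Two bonds form, C2-C4 and S8-C3. C4-C3 drops to a single bond, and C2-N7 drops to a double bond. The product holds a five-membered ring.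

What would you make of the alkene end? The forecaster reasoned that the oxygen on C3 would push electron density toward C4. It concluded that the main interaction should run between C2 and C4. It reasoned that the two methyl groups on C4 would lengthen C2-C4 a little, but it expected the order of the two bonds to stay the same. And S8-C3? The forecaster expected that contact to be clearly longer than C2-C4 at the transition state, and it reasoned that the large sulfur atom should stretch it further.

How high a barrier would all this mean? The forecaster reasoned that the trifluoromethyl group would weaken the donation from the ether oxygen, and it expected the two methyl groups on C4 to raise the barrier as well. And the look of the transition state? The forecaster reasoned that a strongly exothermic step should bring the transition state toward the reactants, but that the unequal pace of the two bonds should keep it from being truly early. The forecaster concluded that the transition state would be central.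

Now put the forecast aside and open the calculation. Start with the shape of the path: the path runs in one stage.

Where do the two forming bonds stand at the saddle point? In the optimised structure you find C2-C4 measuring 2.23 Å at the transition state, and the forecast of 2.25 Å for C2-C4 came out 0.02 Å too long, which counts as a hit. Turn now to the sulfur end, where the same structure has S8-C3 measuring 2.84 Å. The forecast of 2.55 Å for S8-C3 came out 0.29 Å too short. For scale, look at the finished ring, which has C2-C4 measuring 1.53 Å at the product end of the path and S8-C3 measuring 1.84 Å.

How far have the bonds come at the saddle point? Bond orders are Wiberg bond orders in the IAO basis and charges are IAO charges, at B3LYP-D3(BJ)/def2-SVP. You read C2-C4 with a bond order of 0.29 at the transition state and S8-C3 with a bond order of 0.23. The two bonds that the partners bring along stand at C2-N7 with a bond order of 2.10 and C4-C3 with a bond order of 1.54. As a share of the whole path, C2-C4 has made 30% of its change in bond order, and S8-C3 has made 23% of its change in bond order. On average the two forming bonds stand at 27% of their change in bond order. The blind forecast that the transition state would be central does not hold: the saddle point is early.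

That leaves the energy. What follows is electronic energy at M06-2X/def2-TZVP on geometries from B3LYP-D3(BJ)/def2-SVP in the gas phase wherever nothing else is named, with each barrier counted from the complex of the two partners.

What does the whole step come to? The calculation has a -42.6 kcal/mol reaction energy in electronic energy between the minima at the two ends of the path at M06-2X/def2-TZVP//B3LYP-D3(BJ)/def2-SVP in the gas phase.

What does it cost to bend the molecules into shape? It takes 17.0 kcal/mol of electronic energy to distort partner A into its transition-state shape at B3LYP-D3(BJ)/def2-SVP in the gas phase.

The other molecule needs 9.3 kcal/mol of electronic energy to distort partner B into its transition-state shape at B3LYP-D3(BJ)/def2-SVP in the gas phase.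

Once the bent partners meet, you have an electronic interaction energy of -19.7 kcal/mol between the two distorted partners at the transition state at B3LYP-D3(BJ)/def2-SVP in the gas phase.

From the distant molecules, the climb comes out as a 6.5 kcal/mol barrier in electronic energy above the separated molecules at B3LYP-D3(BJ)/def2-SVP in the gas phase.

And the number you came for? The computed path has a 20.1 kcal/mol barrier in electronic energy above the complex of the two partners at M06-2X/def2-TZVP//B3LYP-D3(BJ)/def2-SVP in the gas phase.

The blind forecast of 17.0 kcal/mol for the barrier in electronic energy above the complex of the two partners at M06-2X/def2-TZVP//B3LYP-D3(BJ)/def2-SVP in the gas phase came out 3.1 kcal/mol too low.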